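Start at the reactant end, with the two partners as drawn. One is `C[C:5](C)=[S+:7][O-:2]`. Its carbon C5 carries two methyl groups and a double bond to S7, a sulfur with a formal positive charge, and S7 holds O2, an oxygen with a formal negative charge. The other partner is `c1cc([C:3]#[CH:8])co1`, a furan ring bearing a terminal alkyne. C3 is the alkyne carbon attached to the ring, and C8 is the alkyne carbon that carries the hydrogen. At this end C5 has no bond to C3, and O2 has no bond to C8.

The reaction as drawn runs `C[C:5](C)=[S+:7][O-:2].c1cc([C:3]#[CH:8])co1>>C[C:5]1(C)[S:7][O:2][CH:8]=[C:3]1c1ccoc1`. As drawn, from left to right, this step is a 1,3-dipolar cycloaddition of a sulfine (a thiocarbonyl oxide) to an alkyne.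

Read the right-hand side atom by atom. Two bonds form: C5-C3 and O2-C8. They close a ring of five atoms, C5, S7, O2, C8 and C3, in which O2 stays bonded to S7. C5-S7 drops to a single bond, so C5 ends with four single bonds: two to methyl groups, one to S7 and one to C3. C3-C8 is drawn triple on the left and double on the right, and that double bond stays inside the new ring. The furan ring stays on C3, the hydrogen stays on C8, and the formal charges on S7 and O2 are gone.

Now for the path itself. What follows is electronic energy at B3LYP-D3(BJ)/def2-SVP in the gas phase wherever nothing else is named, with each barrier counted from the complex of the two partners. The bond orders are of Wiberg's kind, in the IAO basis.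

How far apart do C5 and C3 stand, and O2 and C8, at a point near the start of the stretch in which the bonds change? 2% into the stretch of the path in which the bonds change, the electronic energy at B3LYP-D3(BJ)/def2-SVP in the gas phase stands at 10.6 kcal/mol above the complex of the two partners; C5-C3 is 2.80 Å long (bond order 0.04), O2-C8 is 2.37 Å long (0.08).

Where does the transition state lie? The transition state lies at 37% of the stretch of the path in which the bonds change.

How high is it? The calculation puts it at a barrier of 21.9 kcal/mol in electronic energy above the complex of the two partners at B3LYP-D3(BJ)/def2-SVP in the gas phase. Beside it stands a barrier of 30.4 kcal/mol in electronic energy above the complex of the two partners at ωB97M-V/def2-TZVP//B3LYP-D3(BJ)/def2-SVP in the gas phase.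

How far have the bond changes come at the transition state? Judged by how far the bond changes have come at the transition state, 32% on average (under 40% early, over 60% late), the transition state is early; the per cent of the stretch says where it lies on the way, which is another measure. The path runs in one stage.

How do C5-C3 and O2-C8 stand past the transition state? 74% into the stretch of the path in which the bonds change, the electronic energy at B3LYP-D3(BJ)/def2-SVP in the gas phase stands at 8.0 kcal/mol below the complex of the two partners; C5-C3 is 2.02 Å long (bond order 0.71), O2-C8 is 1.46 Å long (0.97).

The point at 74% of that stretch is not the path's end: its energy stands 40.8 kcal/mol above the minimum at the product end of the path. The step comes out with a -48.8 kcal/mol reaction energy in electronic energy between the minima at the two ends of the path at B3LYP-D3(BJ)/def2-SVP in the gas phase. The def2-SVP basis is too small for the bonds of oxidised sulfur. This step's reaction energy is better taken from ωB97M-V/def2-TZVP, which on the same geometries gives -40.5 kcal/mol.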